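The forecaster saw only the drawn structures, the four bonds that change, and the question asked of them; no energy, length or bond order was before it. The reaction is `C[C@@H:2]([O:4]O)[C@@H:6](C)[NH2:7]>>C[C@H:2]([NH2:7])[C@H:6](C)[O:4]O`. In the reactant `C[C@@H:2]([O:4]O)[C@@H:6](C)[NH2:7]` the hydroperoxy oxygen O4 is attached to C2 and the amino nitrogen N7 to the neighbouring C6. In the product `C[C@H:2]([NH2:7])[C@H:6](C)[O:4]O` the two groups have changed places. C2-O4 breaks and C6-N7 breaks, while C2-N7 forms and C6-O4 forms. The carbon backbone and the methyl groups are drawn alike on both sides, and the reacting atoms C2, O4, C6 and N7 make up a ring of four atoms.

The forecaster reasoned that both carbons carry the same pattern of substituents and, mistakenly, that the product should therefore be the same compound as the reactant (the two are in fact enantiomers). From that it inferred that the transition state would sit symmetrically between the two ends and would be central. The forecaster pictured both migrating atoms bridging the carbon-carbon bond at once. It argued that two polar bonds would have to be partly broken in the same moment, and it expected the lone pairs on oxygen and nitrogen to repel each other at close range. The forecaster thought that the leaving ability of the hydroperoxy group, the nucleophilic nitrogen and the methyl groups would help somewhat. On balance the barrier was expected to be very high. For the geometry, the forecaster assumed a symmetric bridge, in which the breaking bonds to oxygen and to nitrogen should be stretched to one and the same length.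

The geometry comes before the energy. The oxygen starts with C2-O4 measuring 1.43 Å at the reactant end of the path, and the optimised saddle point has C2-O4 measuring 2.37 Å at the transition state. On this distance, the forecast of 2.05 Å for C2-O4 was 0.32 Å too short. The nitrogen starts with C6-N7 measuring 1.47 Å at the reactant end of the path, and the saddle point keeps C6-N7 measuring 1.64 Å at the transition state. The forecast of 2.05 Å for C6-N7 was 0.41 Å too long.

How far each bond has come is read from bond orders; bond orders are Wiberg bond orders in the IAO basis and charges are IAO charges, at B3LYP-D3(BJ)/def2-SVP. For the two breaking bonds, C2-O4 stands at 90% of its change in bond order at the transition state, whereas C6-N7 stands at 30% of its change in bond order. For the two forming bonds, C2-N7 stands at 70% of its change in bond order, and C6-O4 stands at 10% of its change in bond order. The calculation also finds that on average the four forming and breaking bonds stand at 50% of their change in bond order. Regarding the position of the saddle point along the path, the blind forecast that the transition state would be central holds: this is a central transition state.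

There remains the height of the saddle point. For the energies, the level is ωB97M-V/def2-TZVP//B3LYP-D3(BJ)/def2-SVP in the gas phase and the energies are given in electronic energy, unless something else is named; a barrier is counted from the minimum at the reactant end of the path. Across the three functionals, the barrier in electronic energy above the minimum at the reactant end of the path in the gas phase, always with the saddle point and the minima on both sides as optimised at B3LYP-D3(BJ)/def2-SVP, comes to 76.8 kcal/mol at B3LYP-D3(BJ)/def2-SVP, 75.3 kcal/mol at M06-2X/def2-TZVP and 74.5 kcal/mol at ωB97M-V/def2-TZVP. Set against the last of these values, the blind forecast of 58.0 kcal/mol for the barrier in electronic energy above the minimum at the reactant end of the path at ωB97M-V/def2-TZVP//B3LYP-D3(BJ)/def2-SVP in the gas phase was 16.5 kcal/mol too low.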